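`C[CH:6]=[C:5]=O.C1COC(C[CH:2]=[O:9])O1>>C[C@@H:6]1[C:5](=O)[O:9][C@H:2]1CC1OCCO1`

`O=[C:5]=[CH:6]F.C1COC(C[CH:2]=[O:9])O1>>O=[C:5]1[C@H:6](F)[C@@H:2](CC2OCCO2)[O:9]1`

Read from left to right, both reactions drawn here are of one class: each is a [2+2] cycloaddition of a ketene with a carbonyl compound to a beta-lactone.

One group is swapped between these two structures: on C6 of the ketene, the methyl member carries a methyl group and the fluoro member carries a fluorine atom. C6 is one of the reacting atoms, and the swapped group sits directly on it. Beside that group, C6 holds one hydrogen and a double bond to C5, and C5 holds a double bond to the ketene oxygen.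

The partner is the same aldehyde in both reactions. Its C2 carries a hydrogen, a double bond to O9 and a methylene group, and that methylene links it to a cyclic acetal. The acetal is a ring of five atoms, two of them oxygen.

In both reactions, two bonds form, C6-C2 and C5-O9. C6-C5 drops to a single bond, and C2-O9 drops to a single bond. No atom leaves.

Each product is a beta-lactone, built on a ring of four atoms. The ring runs C5, C6, C2, O9, and C5 keeps its outer oxygen as the lactone carbonyl. The methyl or the fluorine stays on C6, next to that carbonyl carbon, and the methylene and acetal stay on C2.

For either member a barrier is the height above the separated molecules; gaps of 1.0 kcal/mol or less are left uncalled; all barriers here are electronic energies in the gas phase; the energies at both levels rest on the geometries optimised at B3LYP-D3(BJ)/def2-SVP.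

At B3LYP/def2-SVP the barrier is 21.7 kcal/mol for the methyl member and 10.2 kcal/mol for the fluoro member; the gap is 11.5 kcal/mol, and the lower barrier is the fluoro member's.

The methyl member's barrier stands at 16.8 kcal/mol and the fluoro member's at 4.4 kcal/mol at B3LYP-D3(BJ)/def2-SVP; between the two lies a gap of 12.4 kcal/mol, the fluoro member being the lower.

With the change of level the methyl member's barrier moves by -4.9 kcal/mol and the fluoro member's by -5.8 kcal/mol; the gap between the two, counted as the fluoro member's barrier less the methyl member's, changes from -11.5 kcal/mol to -12.4 kcal/mol, by 0.9 kcal/mol.

Over 461 counted pairs, made of 357 reactions of this class, a barrier's move has a median size of 5.6 kcal/mol, a gap's move one of 0.7 kcal/mol, and eight of ten gaps move by no more than 1.4 kcal/mol; the order that is called at B3LYP/def2-SVP, in 356 pairs, stands at B3LYP-D3(BJ)/def2-SVP in 318, is turned round in 1 and is too close to call in 37; this pair is one of those counted.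

As for a further pair of this class, the gap at B3LYP/def2-SVP stands for the gap at B3LYP-D3(BJ)/def2-SVP, give or take 1.4 kcal/mol in eight cases of ten; against a gap's 0.7 kcal/mol, a barrier's own median move is 5.6 kcal/mol: twice as much or more; none of these numbers says how accurate either level is.

The gap of this pair moves by 0.9 kcal/mol, which lies within the 1.4 kcal/mol of eight in ten; and the order stands: the lower barrier is the fluoro member's at B3LYP/def2-SVP and at B3LYP-D3(BJ)/def2-SVP.

How often such an estimate holds was counted on some computed cases of the class; for further cases it may hold less often.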